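What the forecaster could see was the drawn reaction, `c12nc(N)n([c:9](c-1ccn2)[O-:1])C.[Br:7][CH2:5]c1ccc(F)cc1>>c1cc([CH2:5][O:1][c:9]2n(c(N)nc3-c2ccn3)C)ccc1F.[Br-:7]`, with the bonds that change marked, the level and the medium; what it could not see was any number from the calculation. The substrate is a six-membered ring fused to a five-membered ring. The six-membered ring carries a methyl group on a ring nitrogen and an amino group on the carbon next to that nitrogen. O1 sits on C9 and bears the negative charge. In the fluorobenzyl bromide, C5 is the methylene carbon between the ring and Br7, and the fluorine stands para to C5. Between the two sides of the drawing, O1-C5 forms and C5-Br7 breaks.

As drawn, the step is an SN2 attack on an alkyl halide by an aryloxide.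

The forecaster reasoned that the negative charge was spread over O1, the ring nitrogens and the five-membered ring. It judged O1 a moderately weak donor, and it thought this should make the barrier higher than for a simple alkoxide. The forecaster assumed that the amino and methyl groups would donate a little. The forecaster argued that the benzylic carbon was a good site for attack, and it expected the aryl ring to help at the saddle point by sharing charge. Bromide should be an excellent leaving group. The forecaster concluded with a single figure for the barrier. The forecaster pictured C5-Br7 stretched and O1-C5 longer than in the product, and it guessed a length for each.

The neural network potential OrbMol v2 yielded both geometries and energies. Now the energies: the zero is the two partners' complex, with gas-phase electronic energy, except where stated. For this step the computation yields a barrier that comes to 23.5 kcal/mol. The blind guess of 13.0 kcal/mol for the barrier lies 10.5 kcal/mol under the calculated value. The path was traced from one initial conformer.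

Next comes the geometry of the saddle point. Around C5 the three reacting atoms make an angle O1-C5-Br7 of 164° in the transition state. The charges and the Wiberg bond orders stem from GFN2-xTB. The two bonds at C5 come out with an O1-C5 bond order of 0.37 at the saddle and a C5-Br7 bond order of 0.38. On the ring side of O1, the same structure has a C9-O1 bond order of 1.32.

That leaves the distances. On the bromine side, the reactant has C5-Br7 of length 1.98 Å at the start of the path, and the saddle point has a C5-Br7 distance of 2.61 Å at the transition state. The forecast of 2.38 Å for C5-Br7 is 0.23 Å shorter than the calculated value. The oxygen side comes next. The product has O1-C5 measuring 1.46 Å at the end of the path, and the saddle point has an O1-C5 distance of 1.94 Å at the transition state. The forecast of 2.03 Å for O1-C5 is 0.09 Å longer than the calculated value. The potential was built to copy ωB97M-V with def2-TZVPD.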